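`[C@@H](c1n(cnc1)C)(O[CH2:2][c:5]1[c:4]([cH:7]c(C#N)cc1)-[c:1]1[c:8]2[n:10]cccc2cc[cH:3]1)c1ccc(C#N)cc1`

A benzene ring and a quinoline, held together by the single bond C4-C1, are the heart of your question: how does this molecule carry one ring past the other? Let us look at it first: `[C@@H](c1n(cnc1)C)(O[CH2:2][c:5]1[c:4]([cH:7]c(C#N)cc1)-[c:1]1[c:8]2[n:10]cccc2cc[cH:3]1)c1ccc(C#N)cc1`. No bond forms or breaks: this is the passage of two linked aromatic rings through one plane. Start from C4 and walk around the benzene ring: its neighbours are C5 and C7, and the carbon just beyond C7 holds a cyano group. Now start from C1 and walk around the quinoline: C1 stands in the all-carbon ring, and its neighbour C8 is the fusion carbon bonded to the ring nitrogen N10. The neural network potential OrbMol v2 supplied both geometries and energies. The rest of the molecule hangs from C5: an ether oxygen leads to a stereogenic carbon holding a methylimidazole and a cyanophenyl ring. Of the four atoms beside the axis, C5 bears a methylene carbon, C7 bears a hydrogen, C8 belongs to a fused ring and C3 bears a hydrogen. Keep these labels in view as well: H2 on the carbon attached to C5, H7 on C7, H3 on C3.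

The drawing leaves several things open. How far must the rings turn to reach the common plane, and which atoms then face each other? How tight do the contacts get, and do the bond C4-C1 and the angle at C1 respond? What does the journey cost, and does the end sit level with the start? The potential approximates ωB97M-V with def2-TZVPD.

Follow the shape through its three points. At the start the twist of one ring against the other is about 60°, at the transition state 4°, at the end about 70°. At the transition state C5 faces C3 and C7 faces C8, and the dihedral angle C5-C4-C1-C8 measures -176° at the transition state. Turn now to the contacts. At the saddle point, where C5 meets C3, H2···H3 is down to 1.83 Å. Where C7 passes C8, H7···N10 closes to 1.95 Å at the saddle point. Then look at the frame that carries the rings. C4-C1 is 1.49 Å at the start, 1.52 Å in the transition structure and 1.49 Å at the end. The angle C4-C1-C3 passes from 119° at the start to 120° at the saddle and to 121° at the end.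

That leaves the energies. Gas-phase electronic energy is meant, counted from the starting form. The passage has a barrier of 15.8 kcal/mol. The path was traced from one starting conformer. The profile also carries a barrier of 14.5 kcal/mol for the way back, and the end lies 1.3 kcal/mol above the start. Only this passage was computed, not the one that brings C5 past C8.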